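The forecaster reasoned that `OC([CH:1]=[O:5])[C:9]1([OH:8])O[CH2:6]1>>OC1[CH:1]([OH:5])[CH2:6]O[C:9]1=[O:8]` should be an intramolecular alkyl shift coupled to a proton transfer. In the reactant, C9 belongs to a three-membered ring with C6 and a ring oxygen, and it also carries the hydroxyl group of O8 and H8. The carbon next to C9 carries the aldehyde group, in which C1 is bonded to O5. C1-C6 and O5-H8 form, while C6-C9 and O8-H8 break; C9-O8 rises to a double bond and C1-O5 drops to a single bond. The ring oxygen stays bonded to both C6 and C9, so a five-membered ring closes.

The forecaster pictured O8, H8, O5, C1, C6 and C9 as one cyclic array of six atoms. It reasoned that this array should let the proton draw electron density toward O5 while C6 attacked C1. That coupling was thought to ease what would otherwise be a hard step for a neutral alkyl migration. The forecaster also expected the opening of the three-membered ring to help, since the C6-C9 bond should already be weakened in the reactant. Moving an alkyl group over a carbonyl carbon in one concerted event should still cost real energy with no charge stabilisation from any surroundings. The forecaster judged that so strongly energy-releasing a step should avoid a late transition state. It reasoned that the carbon skeleton should need significant progress before the proton was committed, and it concluded that the saddle point should be central. The forecaster expected C1-C6 to stay clearly longer than a full bond, and it expected the proton to sit roughly between the two oxygens.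

The calculation locates a saddle point with a single imaginary frequency of 798i cm-1, and there the reacting atoms form a ring of six atoms. The carbon-carbon contact under construction shows a C1-C6 distance of 2.41 Å at the transition state; the forecast of 2.15 Å for C1-C6 was 0.26 Å too short. The path closes this contact to a C1-C6 distance of 1.53 Å at the product end of the path. The proton's bond to the aldehyde oxygen has an O5-H8 distance of 1.11 Å at the transition state, and the forecast of 1.30 Å for O5-H8 was 0.19 Å too long. The path ends with an O5-H8 distance of 0.97 Å at the product end of the path. Of the two bonds that break, the carbon-carbon one goes through a C6-C9 distance of 1.47 Å at the reactant end of the path and then a C6-C9 distance of 1.72 Å at the transition state. The oxygen-hydrogen one goes through an O8-H8 distance of 0.97 Å at the reactant end of the path and then an O8-H8 distance of 1.39 Å at the transition state.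

How far has each bond come? For this question, bond orders are Wiberg bond orders in the IAO basis and charges are IAO charges. The two forming bonds can be set side by side: the bond order of C1-C6 at the transition state, 0.27, is smaller than that of O5-H8, 0.55. Among the breaking pair, the bond order of O8-H8 at the transition state, 0.30, is smaller than that of C6-C9, 0.53. The two carbon-oxygen bonds of changing order stand at a bond order of 1.34 for C9-O8 at the transition state and a bond order of 1.43 for C1-O5. The migrating carbon holds -0.10 e on C6 at the reactant end of the path and then -0.16 e on C6 at the transition state. The carbon it departs from holds 0.38 e on C9 at the reactant end of the path and then 0.45 e on C9 at the transition state. For the skeleton, C1-C6 has covered 27% of the way to its product bond order, and C6-C9 has covered 45% of the way to its product bond order. For the proton, O5-H8 has covered 62% of the way to its product bond order, and O8-H8 has covered 63% of the way to its product bond order. The proton is thus ahead, so the forecaster's guess that the carbon skeleton would need to advance first does not hold. On average the four forming and breaking bonds stand at 49% of their change in bond order, with a synchronicity of 0.82 at the transition state. The blind forecast that the transition state would be central holds: the saddle point is central. The path has a single stage, and along the path O5-H8 changes before C1-C6. The motion across the saddle point belongs mainly to the proton: of the stretching of the four forming and breaking bonds in the imaginary mode, O8-H8 makes up 61%, and of the stretching of the four forming and breaking bonds in the imaginary mode, O5-H8 makes up 32%.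

Energies come next: unless something else is named, an energy here is an electronic energy at B3LYP-D3(BJ)/def2-SVP in the gas phase, and a barrier is counted from the minimum at the reactant end of the path. The step as a whole has a -37.2 kcal/mol reaction energy in electronic energy between the minima at the two ends of the path at B3LYP-D3(BJ)/def2-SVP in the gas phase. Between the reactant and the saddle point lies a barrier in electronic energy above the minimum at the reactant end of the path at B3LYP-D3(BJ)/def2-SVP in the gas phase that comes to 41.6 kcal/mol. The blind forecast of 30.0 kcal/mol for the barrier in electronic energy above the minimum at the reactant end of the path at B3LYP-D3(BJ)/def2-SVP in the gas phase was 11.6 kcal/mol too low.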